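Begin at the reactant end of the path, before any bond has started to change. The step you are looking at is `COC(=O)[C@@:9]12C[C@H]([Se]C)[C@@H:4]([CH:2]=[N:1]1)[N:5]=[N:3]2>>COC(=O)[C:9]1=[N:1][CH:2]=[CH:4][C@@H]([Se]C)C1.[N:5]#[N:3]`. As drawn, from left to right, this step is a retro-Diels-Alder loss of dinitrogen from the bicyclic adduct of an azine and an alkene.

What is the reactant, `COC(=O)[C@@:9]12C[C@H]([Se]C)[C@@H:4]([CH:2]=[N:1]1)[N:5]=[N:3]2`, atom by atom? Two bridgehead carbons, C9 and C4, are joined by three bridges of two atoms each. One bridge is the azo unit: C9 carries N3, N3 is doubly bonded to N5, and N5 goes on to C4. A second bridge is the imine unit: C9 carries N1, N1 is doubly bonded to C2, and C2 goes on to C4. The third bridge is saturated: a methylene carbon attached to C9, and a ring carbon attached to C4. Any two bridges make a six-membered ring with the bridgeheads, so the reactant holds three such rings.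

What must change on the way to the products? Two bonds break: C9-N3 and N5-C4. No bond forms between atoms that were apart. With those two bonds gone, the azo bridge leaves as `[N:5]#[N:3]`, and N3-N5 rises to a triple bond. C9-N1 rises to a double bond. C4-C2 rises to a double bond as well. C2-N1 drops to a single bond. What stays behind is `COC(=O)[C:9]1=[N:1][CH:2]=[CH:4][C@@H]([Se]C)C1`, a single six-membered ring made of C9, N1, C2, C4 and the two carbons of the saturated bridge.

And what does this step carry at its reacting atoms? C9 bears the methyl ester group, attached through its carbonyl carbon, and the methylene carbon is its other neighbour outside the two nitrogen bridges. C4 bears one hydrogen, and its neighbour in the saturated bridge bears a methylselanyl group. C2 bears one hydrogen. N1, N3 and N5 bear no substituent at all. Both groups stay where they are in the product ring: the ester group on C9, and the methylselanyl group on the ring carbon next to C4.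

A bond's progress is the share made of its change in Wiberg bond order from end to end of the path; the energies, electronic, in the gas phase, at B3LYP-D3(BJ)/def2-SVP, count from the minimum at the reactant end of the path. This step's barrier is 5.2 kcal/mol and its reaction energy -41.7 kcal/mol. At the saddle point C9-N3 measures 1.85 Å (bond order 0.55) and N5-C4 measures 1.75 Å (bond order 0.64). At the saddle point the two breaking bonds have come 36% of their way on the mean; its class, 376 steps computed alike, has a median of 39%, with eight of ten from 36% to 42%: this step lies at the lower edge of that span, within a point of its end. Cut in two at their median reaction energy, -35.3 kcal/mol, these steps stand so: the more downhill half has its saddle points at a median of 38%, the other half at 39%: within a point of each other: in this class the two halves do not part; this step is of the more downhill half. Its class beside two others computed alike, in the order of their median reaction energies; each gives that median and the median of how far the bonds have come at the saddle points: this step's class, 376 steps: -35.3 kcal/mol, 39%; a 1,3-dipolar cycloaddition of a nitrile sulfide to a carbonyl group, 66 steps: -23.5 kcal/mol, 32%; a cheletropic loss of sulfur dioxide from a 2,7-dihydrothiepine 1,1-dioxide to a hexa-1,3,5-triene whose middle double bond is cis along the chain, 106 steps: +12.3 kcal/mol, 64%. In this step's class the bonds have come within 3 points of the class's median in eight of ten or more of the steps: so much to allow for on a next step of the class. At the more reliable ωB97M-V/def2-TZVP the median reaction energy for the 1,3-dipolar cycloaddition of a nitrile sulfide to a carbonyl group would be about -36 kcal/mol in place of -23.5 kcal/mol. At ωB97M-V/def2-TZVP the median reaction energy for the cheletropic loss of sulfur dioxide from a 2,7-dihydrothiepine 1,1-dioxide to a hexa-1,3,5-triene whose middle double bond is cis along the chain would be about +22 kcal/mol in place of +12.3 kcal/mol.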